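On seeing the structures, the forecaster pictured an ethyl group moving between two carbons that are not neighbours while a hydroxyl proton would be handed from one oxygen to the other. What has to be known before that view can be weighed? To begin with, what the drawings themselves say.

The reactant is `C[CH2:9][C:4](C)(C[C:1](O)=[O:2])[OH:6]` and the product is `C[CH2:9][C:1](O)(C[C:4](C)=[O:6])[OH:2]`. In the reactant, C4 carries the ethyl carbon C9, a methyl group, the hydroxyl oxygen O6 with H6 on it, and a methylene group whose other neighbour is the carboxyl carbon C1. C1 is doubly bonded to O2. In the product, C9 sits on C1, the former H6 sits on O2, and C4 is a ketone carbon. So C9-C1 forms, O2-H6 forms, C4-C9 breaks and O6-H6 breaks. C4-O6 rises to a double bond, and C1-O2 drops to a single bond. The reacting atoms make a ring of six.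

How high did the forecaster think the barrier would be? The forecaster reasoned that a saturated carbon bonded in part to two distant partners would overlap poorly with both, and that the proton relay could do little to ease this. It reasoned that one carbonyl group would be won while another was given up, so the product should not be much stabilised. A high barrier was therefore expected.

Where would the saddle point stand between the two sides? The forecaster assumed a reaction close to thermoneutral and an exchange of carbon-carbon bonds that should look symmetric. A central transition state was expected, with the breaking carbon-carbon bond stretched and the proton expected about equally distant from the two oxygens.

Now the geometry. At the saddle point the calculation gives C9-C1 at 2.29 Å and O2-H6 at 1.13 Å and C4-C9 at 2.29 Å and O6-H6 at 1.33 Å at the transition state. Lengths alone do not tell how much bonding is left, and a second measure is needed; the bond orders are of Wiberg's kind, in the IAO basis and the charges are IAO charges, at B3LYP-D3(BJ)/def2-SVP on the data set's geometries. For the two carbon-carbon bonds the calculation gives a C4-C9 bond order of 0.34 at the transition state and a C9-C1 bond order of 0.32. For the two bonds to H6 it gives an O6-H6 bond order of 0.34 and an O2-H6 bond order of 0.51. What share of its own change has each bond made? On the migrating carbon: C4-C9 has made 65% of its change in bond order, and C9-C1 has made 34% of its change in bond order. On the proton: O6-H6 has made 63% of its change in bond order, and O2-H6 has made 62% of its change in bond order. Over the whole set, on average the four forming and breaking bonds stand at 56% of their change in bond order. And what does the migrating carbon carry while it is bound to both partners? The calculation gives a charge of -0.42 e on C9, with a charge of 0.35 e on C4 and a charge of 0.51 e on C1.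

Only now does the question of height arise, and an energy needs its convention: unless something else is named, an energy here is an electronic energy at B3LYP-D3/TZVP in the gas phase, and a barrier is counted from the reactant as the data set optimised it on its own. The RGD1 data set reports no path followed from this saddle point at a DFT level; it assigned the saddle point to this reaction with a trained classifier; the energies, at B3LYP-D3/TZVP, are the set's own, and the bond orders and charges are ours, at B3LYP-D3(BJ)/def2-SVP on the set's geometries. The calculation gives a barrier in electronic energy at B3LYP-D3/TZVP in the gas phase (above the reactant as the data set optimised it on its own) that comes to 74.5 kcal/mol. Is the step thermoneutral? The calculation gives a reaction energy of 9.8 kcal/mol in electronic energy at B3LYP-D3/TZVP in the gas phase (between the molecules of the two sides, each as the data set optimised it on its own). At this level the calculation puts the step further uphill than the forecaster assumed. For the way back it gives a reverse barrier in electronic energy at B3LYP-D3/TZVP in the gas phase (above the product as the data set optimised it on its own) that comes to 64.7 kcal/mol.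

The verdicts remain, item by item. On the height: the blind forecast of 60.0 kcal/mol for the barrier in electronic energy at B3LYP-D3/TZVP in the gas phase (above the reactant as the data set optimised it on its own) came out 14.5 kcal/mol too low. On the breaking carbon-carbon bond: the blind forecast of 2.15 Å for C4-C9 at the transition state came out 0.14 Å too short, which counts as a hit. On the breaking bond to H6: the forecast of 1.20 Å for O6-H6 came out 0.13 Å too short, which counts as a hit. On the place of the saddle point: the blind forecast that the transition state would be central holds: the transition state is central.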